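Notes to self on one step. The forecaster saw the structures, the bonds that change, the level, the medium and what was asked. It saw nothing from the calculation: no energy, no length, no bond order.

The reaction as drawn: `O=C([O-])CN1C(=O)c2cc(Cl)ccc2N(Cc2ccc(Br)cc2F)[S@@+:4]1[O-:7].[Br:9][CH2:3]c1ccc(cc1)F>>O=C([O-])CN1C(=O)c2cc(Cl)ccc2N(Cc2ccc(Br)cc2F)[S@@+:4]1[O:7][CH2:3]c1ccc(F)cc1.[Br-:9]`

In kind, the step is an SN2 attack on an alkyl halide by an anion.

Names for later: the partner with the ring sulfur is the substrate, the other is the fluorobenzyl bromide. In the substrate, S4 stands in the ring between two nitrogens and carries O7. S4 is drawn with a formal plus charge and O7 with a formal minus charge. A carboxylate group hangs on one ring nitrogen through a methylene group. In the fluorobenzyl bromide, C3 is the methylene carbon between the ring and Br9. O7-C3 forms and C3-Br9 breaks.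

The forecaster pictured O7 attacking C3 from the back with bromide departing opposite. It reasoned that the positive sulfur next to O7 would hold on to the negative charge, so O7 should be a modest nucleophile. The acyl group on nitrogen was thought to weaken it further. The forecaster thought the pendant carboxylate should make O7 somewhat more eager to donate. The benzylic ring should stabilise the electron-poor carbon at the transition state. Bromide should be a good leaving group. The forecaster argued that separating charge between a departing bromide and an increasingly positive sulfur would cost energy. It concluded that the barrier should lie above that of a true anion attacking and below that of a plain neutral sulfoxide. The forecaster reasoned that this charge separation would make the transition state fairly late and loose. It expected C3-Br9 to be stretched and O7-C3 to be long but clearly engaged.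

Now the numbers. Behind the energies and coordinates stands a neural network potential named OrbMol v2. For the energies, gas-phase electronic energy is meant, measured from the complex of both partners, if nothing else is said.

How high is the step? The computation finds a 29.7 kcal/mol barrier. The blind guess of 21.0 kcal/mol for the barrier was 8.7 kcal/mol too low. The path began from one initial conformer.

Take the bond to O7 next. The computed structures put O7-C3 at 1.47 Å at the product end and O7-C3 at 1.88 Å in the transition structure. The forecast of 2.00 Å for O7-C3 turned out 0.12 Å too long.

Then the bonding at the transition state. Wiberg bond orders and charges come from GFN2-xTB. Around O7 the picture has an O7-C3 bond order of 0.41 at the saddle point and an S4-O7 bond order of 1.45. C3 shows a C3-Br9 bond order of 0.39, with an angle O7-C3-Br9 of 162° in the transition state. On the two partners, the substrate has given up charge at the transition state, and the fluorobenzyl bromide has taken up charge at the saddle point.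

For the leaving bromide, the optimised geometries have C3-Br9 of length 1.96 Å at the path's reactant end and C3-Br9 at 2.70 Å in the transition structure. The forecast of 2.50 Å for C3-Br9 came out 0.20 Å too short. The potential mimics ωB97M-V with def2-TZVPD.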